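`C[C@H:6]1[CH:4]=[C:9](c2ccco2)[CH2:8][S:5]1(=O)=O>>C/[CH:6]=[CH:4]/[C:9](c1ccco1)=[CH2:8].O=[S:5]=O`

`C[Si](C)(C)O[C:9]1=[CH:4][C@@H:6](C)[S:5](=O)(=O)[CH2:8]1>>C[Si](C)(C)O[C:9](/[CH:4]=[CH:6]/C)=[CH2:8].O=[S:5]=O`

Each of the two reactions drawn here, read from left to right, is a cheletropic loss of sulfur dioxide from a 3-sulfolene to a diene.

The one change between the two structures is the group on C9: the 2-furyl member carries a furan ring joined through one of its carbons, and the trimethylsiloxy member carries an oxygen that links C9 to a silicon with three methyl groups. Each starting molecule is a cyclic sulfone, a five-membered ring of S5, C6, C4, C9 and C8, with two oxygens on S5, a methyl group on C6 and a double bond between C4 and C9. In both reactions two bonds break, C6-S5 and C8-S5, and S5 leaves the ring with its two oxygens. No bond forms between atoms that were not already joined. C4-C9 drops to a single bond, while C6-C4 and C9-C8 each rise to a double bond. The varied group sits on C9, which keeps all three of its neighbours. C9 is itself an end of two bonds that change order, and it stands next to C8, one end of a breaking bond. The products are sulfur dioxide and an open-chain diene running from C8 through C9 and C4 to C6, with the methyl group on C6 and the varied group still on C9.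

One set of geometries, from B3LYP-D3(BJ)/def2-SVP, serves both levels; no lower barrier is named where the two lie within 1.0 kcal/mol; the numbers compared are electronic energies in the gas phase; the two barriers have the same kind of zero: the reactant at its lowest located minimum. At B3LYP/def2-SVP, the 2-furyl member has a barrier of 18.9 kcal/mol and the trimethylsiloxy member one of 15.4 kcal/mol; the gap is 3.5 kcal/mol, and the lower barrier is the trimethylsiloxy member's. At B3LYP-D3(BJ)/def2-SVP one finds a barrier of 19.6 kcal/mol for the 2-furyl member and of 15.1 kcal/mol for the trimethylsiloxy member; between the two lies a gap of 4.5 kcal/mol, the trimethylsiloxy member being the lower. The barriers move by +0.7 kcal/mol for the 2-furyl member and by -0.3 kcal/mol for the trimethylsiloxy member between B3LYP/def2-SVP and B3LYP-D3(BJ)/def2-SVP; the trimethylsiloxy member's barrier less the 2-furyl member's makes a gap of -3.5 kcal/mol before the change and of -4.5 kcal/mol after, a move of 1.0 kcal/mol. Across 438 counted pairs of 294 reactions in this class, 0.6 kcal/mol is the median size of a barrier's move and 0.5 kcal/mol that of a gap's; eight of ten gaps move by 1.1 kcal/mol or less; the order that is called at B3LYP/def2-SVP, in 287 pairs, stands at B3LYP-D3(BJ)/def2-SVP in 233, is turned round in none and is too close to call in 54; this pair is among those counted. For a further pair of this class, the gap at B3LYP-D3(BJ)/def2-SVP is estimated as the gap at B3LYP/def2-SVP, plus or minus 1.1 kcal/mol in eight cases of ten; the barriers themselves move somewhat further: 0.6 kcal/mol in the median against 0.5 kcal/mol, less than twice as far; what is counted is what the change of level does to a pair's gap, not the error of either level. The gap of this pair moves by 1.0 kcal/mol, which lies within the 1.1 kcal/mol that covers eight cases of ten; the trimethylsiloxy member has the lower barrier at B3LYP/def2-SVP and at B3LYP-D3(BJ)/def2-SVP alike: the order holds.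

How often such an estimate holds was counted on some computed cases of the class; for further cases it may hold less often.

With the geometries unchanged, a better level, ωB97M-V/def2-TZVP, gives barriers of 33.3 kcal/mol for the 2-furyl member and 29.4 kcal/mol for the trimethylsiloxy member.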